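Let us put both reactions on the whiteboard and read what is drawn. The methyl member is `C/[CH:5]=[CH:7]\N.C[O:4][CH:9](C)C>>C[O:4][CH:7](N)[CH:5](C)[CH:9](C)C`, and the hydrogen member is `C/[CH:5]=[CH:7]\N.C[CH:9](C)[OH:4]>>C[C@@H:5]([C@@H:7](N)[OH:4])[CH:9](C)C`. The alkene partner is the same in both, `C/[CH:5]=[CH:7]\N`: C7 carries the amino group, C5 carries a methyl group. The other partner is `C[O:4][CH:9](C)C` or `C[CH:9](C)[OH:4]`. C9 bears two methyl groups and is bonded to O4. Between reactants and product C9-C5 forms, O4-C7 forms and C9-O4 breaks, and the reacting atoms make a ring of four atoms at the transition state. The one thing we change is the group on O4, hydrogen or methyl. That group sits directly on an atom that gives up one bond and receives another.

What would one say from the drawings alone? The forecaster reasoned that a methyl group on O4 should make the oxygen somewhat readier to bond to C7, which would help the methyl member. It thought two other effects would weigh against that. The forecaster pictured the methyl group on O4 pressed against the neighbouring methyl groups in the tight ring, which should tell against the methyl member. It also expected the hydroxyl hydrogen to lean toward the nitrogen lone pair, and it thought a hydroxyl oxygen would bear developing charge more comfortably. The forecaster therefore expected the hydrogen member to have the lower barrier, by a small margin.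

Before any energy goes on the board, our convention: what follows is electronic energy at B3LYP-D3/TZVP in the gas phase wherever nothing else is named, with each barrier counted from the separate reactants, each as the data set optimised it on its own. The energies are the RGD1 data set's own, at B3LYP-D3/TZVP; the set assigned each saddle point to its reaction with a trained classifier and reports no path followed from any of them at a DFT level; bond orders and charges are ours, at B3LYP-D3(BJ)/def2-SVP on the data set's geometries. On which member comes out where: the blind forecast that the hydrogen member would have the lower barrier does not hold: the barrier in electronic energy at B3LYP-D3/TZVP in the gas phase (above the separate reactants, each as the data set optimised it on its own) for the hydrogen member, 79.7 kcal/mol, is higher than that for the methyl member, 75.9 kcal/mol. As for the size of the difference, the blind forecast of 2.0 kcal/mol for the gap by which the hydrogen member would lie below the other, both barriers taken in electronic energy at B3LYP-D3/TZVP in the gas phase (above the separate reactants, each as the data set optimised it on its own), came out 5.8 kcal/mol too large. Written from one member to the other, the barrier in electronic energy at B3LYP-D3/TZVP in the gas phase (above the separate reactants, each as the data set optimised it on its own) of the methyl member lies 3.8 kcal/mol below that of the hydrogen member.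

Now we look at each saddle point. For anything on how far a bond has changed, bond orders are Wiberg bond orders in the IAO basis, at B3LYP-D3(BJ)/def2-SVP on the data set's geometries. The varied group is on O4. We ask about the breaking bond C9-O4 and the shares of change, where the two members are about the same in the C9-O4 distance, the share of its change in bond order that C9-C5 has made, the share of its change in bond order that O4-C7 has made and the share of its change in bond order that C9-O4 has made, all at the transition state. Within the methyl member, at the transition state of the methyl member, C9-O4 is further along than O4-C7, and at the transition state of the methyl member, C9-C5 is less advanced than C9-O4. Within the hydrogen member, at the transition state of the hydrogen member, C9-O4 is further along than O4-C7, and at the transition state of the hydrogen member, C9-C5 is further along than O4-C7. On the position of the saddle point, the transition state is central in both members.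

The lengths of the two forming bonds are next. For the carbon-carbon contact the optimised structures say that C9-C5 at the transition state of the methyl member, 2.48 Å, is longer than that bond at the transition state of the hydrogen member, 2.38 Å. For the bond that O4 makes to C7, O4-C7 at the transition state of the methyl member, 2.13 Å, is shorter than that bond at the transition state of the hydrogen member, 2.24 Å. On the product side, the reaction energy in electronic energy at B3LYP-D3/TZVP in the gas phase (between the molecules of the two sides, each as the data set optimised it on its own) for the hydrogen member, -17.8 kcal/mol, is lower than that for the methyl member, -14.3 kcal/mol.

Which distance at the transition state goes with the barrier in this pair?

In this pair the lower barrier in electronic energy at B3LYP-D3/TZVP in the gas phase goes with the shorter O4-C7 distance at the transition state.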